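A: One ring bond has to break in `CO[C:1]1=[CH:6][CH:7]=[CH:9][CH2:3][S:8]1>>CO[C:1](/[CH:6]=[CH:7]\[CH:9]=[CH2:3])=[S:8]`, and that bond is S8-C3. S8-C1 rises to a double bond, and so do C3-C9 and C7-C6, while C6-C1 and C9-C7 each drop to a single bond.

B: Does a new bond form between atoms that start apart?

A: None is drawn. The ring of six atoms, S8, C1, C6, C7, C9 and C3, opens to a chain, and the methoxy group and the sulfur both stay on C1.

A: As drawn, from left to right, this step is a six-electron ring opening of a 2H-thiopyran, in which the bond from sulfur to the saturated ring carbon breaks, to an open-chain thiocarbonyl compound with a cis middle double bond.

B: At which level was the geometry found?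

A: The saddle point and the minima on both sides were optimised at B3LYP-D3(BJ)/def2-SVP, in the gas phase. Every other level here is a single point on those optimised structures.

B: Then two things are open. How high is the barrier at each level, and what reaction energy goes with it?

A: Start with the level of the geometry. For this text, unless the sentence names something else, read every energy as electronic energy at B3LYP-D3(BJ)/def2-SVP in the gas phase and every barrier as measured from the reactant at its lowest located minimum.

B: What does that level give for the barrier?

A: The calculation arrives at a barrier that comes to 18.1 kcal/mol above the reactant at its lowest located minimum, in electronic energy at B3LYP-D3(BJ)/def2-SVP in the gas phase. For the step from ring to chain, it gives a reaction energy of 0.5 kcal/mol between the reactant and the product, each at its lowest located minimum, in electronic energy at B3LYP-D3(BJ)/def2-SVP in the gas phase.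

B: Now keep the structures and change the level. What comes out at M06-2X/6-311+G(d,p)?

A: On those geometries, the calculation gives a barrier that comes to 23.8 kcal/mol above the reactant at its lowest located minimum, in electronic energy at M06-2X/6-311+G(d,p)//B3LYP-D3(BJ)/def2-SVP in the gas phase. Ring and chain are then separated by a reaction energy of 4.4 kcal/mol between the reactant and the product, each at its lowest located minimum, in electronic energy at M06-2X/6-311+G(d,p)//B3LYP-D3(BJ)/def2-SVP in the gas phase.

B: And how large is the shift against the level of the geometry?

A: Set against B3LYP-D3(BJ)/def2-SVP, M06-2X/6-311+G(d,p)//B3LYP-D3(BJ)/def2-SVP raises the barrier, counted from the reactant at its lowest located minimum, by 5.7 kcal/mol; both barriers are in electronic energy in the gas phase.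

B: What barrier comes out at ωB97X-D/def2-TZVP on the same geometries?

A: There the computed value is a barrier that comes to 25.5 kcal/mol above the reactant at its lowest located minimum, in electronic energy at ωB97X-D/def2-TZVP//B3LYP-D3(BJ)/def2-SVP in the gas phase.

B: And its reaction energy?

A: For ring and chain, the calculation has a reaction energy of 5.6 kcal/mol between the reactant and the product, each at its lowest located minimum, in electronic energy at ωB97X-D/def2-TZVP//B3LYP-D3(BJ)/def2-SVP in the gas phase.

B: What is its shift?

A: Set against B3LYP-D3(BJ)/def2-SVP, ωB97X-D/def2-TZVP//B3LYP-D3(BJ)/def2-SVP raises the barrier, counted from the reactant at its lowest located minimum, by 7.4 kcal/mol; both barriers are in electronic energy in the gas phase.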